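`C[N:7]=[N+:1]=[N-:6].Clc1cccc([C:3]#[CH:5])c1`

The bonds to be made are N7-C3 and N6-C5, in `C[N:7]=[N+:1]=[N-:6].Clc1cccc([C:3]#[CH:5])c1>>C[n:7]1[n:1][n:6][cH:5][c:3]1-c1cccc(Cl)c1`. Nothing on the drawing is marked as broken. N7, the nitrogen with the methyl group, goes to C3, the alkyne carbon that carries the chlorinated ring. N6, the terminal nitrogen, goes to C5, the alkyne carbon that carries hydrogen. N1 stands between them and takes no new bond. N7, N1, N6, C5 and C3 close into a ring of five atoms in the drawn product. The step drawn here, read from left to right, is a 1,3-dipolar cycloaddition of an azide to an alkyne.

So let us ask what we write on the board as the barrier of this step. Which kind of energy do we take, and where do we start counting? Here the level is ωB97M-V/def2-TZVP//B3LYP-D3(BJ)/def2-SVP in the gas phase, energies are told in electronic energy and a barrier is measured from the separated molecules, save where something else is named. The calculation gives the step a barrier of 18.7 kcal/mol at ωB97M-V/def2-TZVP//B3LYP-D3(BJ)/def2-SVP in the gas phase, in electronic energy, above the separated molecules.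

Now we walk through the kinds of energy, one at a time. With zero-point energy we write a barrier of 19.4 kcal/mol at ωB97M-V/def2-TZVP//B3LYP-D3(BJ)/def2-SVP in the gas phase, in electronic energy with zero-point energy, above the separated molecules. Enthalpy brings us to a barrier of 19.0 kcal/mol at ωB97M-V/def2-TZVP//B3LYP-D3(BJ)/def2-SVP in the gas phase, in enthalpy, above the separated molecules. In free energy the same saddle point carries a barrier of 31.4 kcal/mol at ωB97M-V/def2-TZVP//B3LYP-D3(BJ)/def2-SVP in the gas phase, in free energy (harmonic, 1 atm), above the separated molecules. Put as a shift, going from electronic energy to free energy (harmonic, 1 atm) at B3LYP-D3(BJ)/def2-SVP in the gas phase raises the barrier, counted from the separated molecules, by 12.7 kcal/mol.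

What about the soft vibrations? The treatment after Grimme gives each vibration an entropy between that of a harmonic oscillator and that of a free rotor, closer to the rotor the softer the vibration, while zero-point energy and enthalpy stay harmonic. With that treatment we arrive at a barrier of 32.4 kcal/mol at ωB97M-V/def2-TZVP//B3LYP-D3(BJ)/def2-SVP in the gas phase, in free energy (low modes after Grimme, 1 atm), above the separated molecules.

Next comes the standard state. For the harmonic treatment we note a barrier of 29.5 kcal/mol at ωB97M-V/def2-TZVP//B3LYP-D3(BJ)/def2-SVP in the gas phase, in free energy (harmonic, 1 M), above the separated molecules. For the treatment after Grimme we note a barrier of 30.5 kcal/mol at ωB97M-V/def2-TZVP//B3LYP-D3(BJ)/def2-SVP in the gas phase, in free energy (low modes after Grimme, 1 M), above the separated molecules.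

Now let us move the zero. Until now we have started from the separated molecules, and the other candidate is the complex that the two molecules form. From there the calculation assigns a barrier of 22.9 kcal/mol at ωB97M-V/def2-TZVP//B3LYP-D3(BJ)/def2-SVP in the gas phase, in electronic energy, above the complex of the two partners. The same saddle point also carries a barrier of 25.1 kcal/mol at ωB97M-V/def2-TZVP//B3LYP-D3(BJ)/def2-SVP in the gas phase, in free energy (harmonic, 1 atm), above the complex of the two partners. With the soft vibrations treated after Grimme, we write a barrier of 24.2 kcal/mol at ωB97M-V/def2-TZVP//B3LYP-D3(BJ)/def2-SVP in the gas phase, in free energy (low modes after Grimme, 1 atm), above the complex of the two partners.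

How far apart do the two zeros lie? Counted from the complex of the two partners the barrier in electronic energy at B3LYP-D3(BJ)/def2-SVP in the gas phase is 6.5 kcal/mol higher than counted from the separated molecules. Keep basis-set superposition in mind: with a double-zeta basis, partners that sit close use each other's basis functions, so the complex and the saddle point both come out a few kcal/mol too low relative to the separated molecules.

Where does the step lead? The path shows a reaction energy of -67.7 kcal/mol at B3LYP-D3(BJ)/def2-SVP in the gas phase, in electronic energy, between the minima at the two ends of the path. The step has a reaction energy of -70.4 kcal/mol at ωB97M-V/def2-TZVP//B3LYP-D3(BJ)/def2-SVP in the gas phase, in electronic energy, between the minima at the two ends of the path.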